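Look at the two drawings before anything else. Here is the pentafluorophenyl member, `C/[N:7]=[N+:1](\C)[N-:2]c1c(F)c(F)c(F)c(F)c1F.Br[C:3]#[CH:8]>>C[N:7]1[N:1](C)[N:2](c2c(F)c(F)c(F)c(F)c2F)[C:3](Br)=[CH:8]1`, and here is the trifluoroacetyl member, `C/[N:7]=[N+:1](\C)[N-:2]C(=O)C(F)(F)F.Br[C:3]#[CH:8]>>C[N:7]1[N:1](C)[N:2](C(=O)C(F)(F)F)[C:3](Br)=[CH:8]1`. What sits on the reacting atoms? N7 and N1 each carry a methyl group, C3 carries bromine and C8 carries hydrogen. N2 carries the one group that differs between the two reactions. Which bonds must change? N2-C3 is a new bond, and N7-C8 closes the five-membered ring of the product at the other end of the nitrogen chain. N7-N1 drops to a single bond, and the carbon-carbon triple bond of the alkyne becomes the double bond C8-C3. You can see, then, that the change sits directly on an atom that gains a bond.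

What can you reason from this alone? The forecaster reasoned that N2 should react best when its negative charge stays high and available to the alkyne. It reasoned that the trifluoroacetyl group would draw that charge into its carbonyl and that this conjugation would have to be partly given up on the way to the transition state. The forecaster expected the pentafluorophenyl group to pull chiefly through its fluorines and to engage N2 much less. It concluded that the pentafluorophenyl member would have the lower barrier, and it guessed by how much.

What follows is electronic energy at ωB97M-V/def2-TZVP on geometries from B3LYP-D3(BJ)/def2-SVP in the gas phase wherever nothing else is named, with each barrier counted from the separated molecules. The blind forecast that the pentafluorophenyl member would have the lower barrier does not hold: the barrier in electronic energy above the separated molecules at ωB97M-V/def2-TZVP//B3LYP-D3(BJ)/def2-SVP in the gas phase for the pentafluorophenyl member, 18.7 kcal/mol, is higher than that for the trifluoroacetyl member, 13.6 kcal/mol. As to the size, the blind forecast of 4.0 kcal/mol for the gap by which the pentafluorophenyl member would lie below the other, both barriers taken in electronic energy above the separated molecules at ωB97M-V/def2-TZVP//B3LYP-D3(BJ)/def2-SVP in the gas phase, came out 9.1 kcal/mol too large. Going from one member to the other, the barrier in electronic energy above the separated molecules at ωB97M-V/def2-TZVP//B3LYP-D3(BJ)/def2-SVP in the gas phase of the pentafluorophenyl member lies 5.1 kcal/mol above that of the trifluoroacetyl member.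

Now go to the transition states themselves, one bond at a time. Before you read them, one convention: bond orders are Wiberg bond orders in the IAO basis and charges are IAO charges, at B3LYP-D3(BJ)/def2-SVP. How far along is each step at that point? The transition state is early in both members. The group was changed on N2. The bond to ask about at the start is N2-C3, the new bond at that nitrogen. The two members are about the same in the share of its change in bond order that N2-C3 has made and the charge on N7, all at the transition state. Spend your time on the other new bond, N7-C8. The share of its change in bond order that N7-C8 has made at the transition state of the trifluoroacetyl member, 31%, is smaller than that at the transition state of the pentafluorophenyl member, 39%. Within the pentafluorophenyl member, at the transition state of the pentafluorophenyl member, N2-C3 is less advanced than N7-C8.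

Where does the step end? The reaction energy in electronic energy between the separate, relaxed molecules of the two sides at ωB97M-V/def2-TZVP//B3LYP-D3(BJ)/def2-SVP in the gas phase for the pentafluorophenyl member, -57.4 kcal/mol, is higher than that for the trifluoroacetyl member, -62.8 kcal/mol. One more pair of barriers belongs here. The barrier in electronic energy above the separated molecules at B3LYP-D3(BJ)/def2-SVP in the gas phase for the pentafluorophenyl member, 11.8 kcal/mol, is higher than that for the trifluoroacetyl member, 7.8 kcal/mol.

Now return to the transition states and look at the two carbons of `[CH:8]#[C:3]Br`. The trifluoroacetyl member shows -0.21 e on C8 at the transition state of the trifluoroacetyl member, and the pentafluorophenyl member shows -0.19 e on C8 at the transition state of the pentafluorophenyl member. At the other carbon, the charge on C3 at the transition state of the pentafluorophenyl member, -0.23 e, is more negative than that at the transition state of the trifluoroacetyl member, -0.16 e. Does the charge on C3 at the transition state go along with the barrier here?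

In this pair the lower barrier in electronic energy above the separated molecules at ωB97M-V/def2-TZVP//B3LYP-D3(BJ)/def2-SVP in the gas phase goes with the less negative charge on C3 at the transition state.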